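A forecaster had the drawn structures, the bonds that change, the level and the medium before it, and no number of the calculation. The reaction as drawn is `C=C[C:7](C(=O)OC)=[N+:4]=[N-:2].CO[C:1]#[C:9]C>>C=C[C@@:7]1(C(=O)OC)[N:4]=[N:2][C:1](OC)=[C:9]1C`. As drawn, from left to right, this step is a 1,3-dipolar cycloaddition of a diazo compound to an alkyne. Of the two molecules, partner A is `C=C[C:7](=[N+:4]=[N-:2])C(=O)OC`, which bears N2, N4 and C7, and partner B is `C[C:9]#[C:1]OC`, which bears C1 and C9. The drawing shows C7 bearing the vinyl group and the ester group, C1 bearing the methoxy group and C9 bearing the methyl group. C7-C9 and N2-C1 form, and a ring of five atoms closes through C7, N4, N2, C1 and C9. In the same step C7-N4 drops to a single bond, and C9-C1 drops to a double bond.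

The forecaster reasoned that the ester and vinyl groups on C7 would draw electron density out of the diazo unit and would lower its empty orbital, with the largest lobe on C7. The methoxy group on C1 was expected to push density into the alkyne, and the largest occupied lobe was expected to sit on C9. The forecaster concluded that the interaction between C7 and C9 would dominate. C7-C9 should then be considerably more developed than N2-C1 at the transition state. N2-C1 was expected to trail because C1 could carry partial positive charge with help from its oxygen lone pair. The forecaster expected C7-C9 to be clearly the shorter of the two forming bonds. The forecaster reasoned that the polarity match between the two partners should ease the barrier for addition to an alkyne. The forecaster judged that long forming bonds and a slightly distorted triple bond would place the transition state early along the path.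

The calculation locates a transition state with a single imaginary frequency of 454i cm-1. Its geometry has C7-C9 measuring 2.37 Å at the transition state. The forecast of 2.25 Å for C7-C9 was 0.12 Å too short, which counts as a hit. The other forming bond appears as N2-C1 measuring 2.15 Å. The forecast of 2.55 Å for N2-C1 was 0.40 Å too long. The guess that C7-C9 would be the shorter of the two forming bonds does not hold. For comparison, the ring in the product has C7-C9 measuring 1.52 Å at the product end of the path and N2-C1 measuring 1.42 Å. In the motion across the saddle point, of the stretching of the two forming bonds in the imaginary mode, C7-C9 makes up 45%, and of the stretching of the two forming bonds in the imaginary mode, N2-C1 makes up 55%.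

How far have the bonds come at this point? By bond order is meant the Wiberg bond order in the IAO basis, by charge the IAO charge, at B3LYP-D3(BJ)/def2-SVP. The two forming bonds carry a bond order of 0.24 for C7-C9 at the transition state and a bond order of 0.31 for N2-C1. The bonds of the two partners stand at a bond order of 1.21 for C7-N4, a bond order of 2.35 for C9-C1 and a bond order of 2.26 for N4-N2. C7-C9 has made 25% of its change in bond order, and N2-C1 has made 28% of its change in bond order. On average the two forming bonds stand at 27% of their change in bond order, with a synchronicity of 0.94 at the transition state. The blind forecast that the transition state would be early holds: this is an early transition state. At the transition state, N2-C1 and C7-C9 are about equally far along. The guess that C7-C9 would be considerably more developed than N2-C1 does not hold. Along the path the bonds change in one stage.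

How high is the climb to this structure? For the energies, what follows is electronic energy at ωB97M-V/def2-TZVP on geometries from B3LYP-D3(BJ)/def2-SVP in the gas phase, with each barrier counted from the separated molecules, wherever nothing else is named. Splitting the climb into its parts, the 21.7 kcal/mol of electronic energy to distort partner A, the 14.8 kcal/mol of electronic energy to distort partner B and the electronic interaction energy of -19.4 kcal/mol between them add up to the barrier of 17.1 kcal/mol in electronic energy above the separated molecules at B3LYP-D3(BJ)/def2-SVP in the gas phase. Between the two partners, the electronic distortion energy of partner A at B3LYP-D3(BJ)/def2-SVP in the gas phase, 21.7 kcal/mol, is larger than that of partner B, 14.8 kcal/mol. The two ends of the step are separated by a reaction energy of -52.8 kcal/mol at ωB97M-V/def2-TZVP//B3LYP-D3(BJ)/def2-SVP in the gas phase, in electronic energy, between the separate, relaxed molecules of the two sides. The climb itself comes out as a barrier of 22.4 kcal/mol at ωB97M-V/def2-TZVP//B3LYP-D3(BJ)/def2-SVP in the gas phase, in electronic energy, above the separated molecules. The blind forecast of 14.0 kcal/mol for the barrier in electronic energy above the separated molecules at ωB97M-V/def2-TZVP//B3LYP-D3(BJ)/def2-SVP in the gas phase was 8.4 kcal/mol too low.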